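`CC[C:3](=O)[C:2](O)([OH:5])[O:9]C`

The bonds that change here sit in a ring of three atoms: C2, C3 and O9. In the reactant `CC[C:3](=O)[C:2](O)([OH:5])[O:9]C`, C3 is the ketone carbon, with an ethyl group on its other side. C2 is the neighbouring carbon, and it bears three oxygens: two hydroxyl groups, one of them O5, and the methoxy oxygen O9. The products are `CC[C:3](=O)[O:9]C`, a methyl ester, and the small fragment `[H]/[O+:5]=[C-:2]\O`, in which C2 keeps only its two hydroxyl oxygens.

Set the two drawings side by side and the bookkeeping is short. C3-O9 forms, which puts the methoxy group on the carbonyl carbon. C2-C3 breaks and C2-O9 breaks, which cuts C2 off from the rest of the molecule. In effect the methoxy group changes its seat from one carbon to the next one, and the dihydroxy carbon is left as a fragment of its own.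

What does the three-membered ring look like at the saddle point? Which of the two bonds to C2 has given up the greater share of its bonding there? And how does the new bond to C3 compare with them?

Bond orders (Wiberg, IAO basis) and IAO charges are ours, at B3LYP-D3(BJ)/def2-SVP on the geometries of the RGD1 data set. The saddle point and the energies are that set's own: electronic energies at B3LYP-D3/TZVP in the gas phase, each side as the set optimised it, each molecule on its own. The set assigned the saddle point to this reaction with a trained classifier, and it reports no path followed from it at a DFT level.

The optimised saddle point has C3-O9 at 1.52 Å and C2-C3 at 1.76 Å and C2-O9 at 2.24 Å at the transition state. The bond orders sort the two bonds to C2: the bond order of C2-O9 at the transition state, 0.17, is smaller than that of C2-C3, 0.61. On how much of its change each of them has made, C2-O9 stands at 81% of its change in bond order at the transition state, and C2-C3 stands at 30% of its change in bond order. The new bond stands between these two, because C3-O9 stands at 65% of its change in bond order. Put as a ranking of the methoxy oxygen's two bonds, C2-O9 is further along than C3-O9 at the transition state. For the ring as a whole, the three forming and breaking bonds have made 59% of their change in bond order on average at the transition state, and this is a central transition state.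

C2 also has its hydroxyl oxygens to lean on. What happens to its bond to O5? The calculation finds C2-O5 with a bond order of 1.33 at the transition state.

How high is the hill? For the forward step the computed result is a barrier of 49.7 kcal/mol above the reactant. How do the two sides compare? The ester and the small fragment give a reaction energy that comes to 39.7 kcal/mol. For the way back that leaves a reverse barrier above the separate products that comes to 10.0 kcal/mol.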